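`C=C[C:8]#[N+:4][O-:7].C[C:5](c1ncco1)=[S:3]`

A vinyl group stands on C8 of the nitrile oxide, while a methyl group and an oxazole ring, bonded through the carbon between the ring nitrogen and the ring oxygen, stand on C5 of the thiocarbonyl partner: `C=C[C:8]#[N+:4][O-:7].C[C:5](c1ncco1)=[S:3]>>C=C[C:8]1=[N:4][O:7][C@@:5](C)(c2ncco2)[S:3]1`. The step drawn here, read from left to right, is a 1,3-dipolar cycloaddition of a nitrile oxide to a thiocarbonyl group. On the left, C8 is drawn triple-bonded to N4, which carries a formal positive charge, and N4 is singly bonded to O7, which carries a formal negative charge. The second reactant has C5 doubly bonded to S3, a terminal sulfur atom. The product is one neutral molecule with no formal charges, built around a five-membered ring of C8, N4, O7, C5 and S3. Two bonds form: C8-S3 and O7-C5. None of the drawn bonds breaks. S3-C5 drops to a single bond, and C8-N4 is drawn as a double bond in the product. C8 has two neighbours in the reactant and three in the product; C5 has three neighbours in the reactant and four in the product. These four are different from one another: the methyl group, the oxazole ring, O7 and S3. The product is drawn with one defined configuration at C5. By reaction energy is meant the difference between the separate, relaxed molecules of the two sides; both levels are run on one set of geometries, from B3LYP-D3(BJ)/def2-SVP; the energies are electronic, in the gas phase. This step's reaction energy is -35.7 kcal/mol at B3LYP-D3(BJ)/def2-SVP and -33.1 kcal/mol at B3LYP-D3(BJ)/def2-TZVP: the reaction energy shifts by +2.6 kcal/mol. Over 71 counted steps of this class, the same change of level shifts the reaction energy by +2.3 kcal/mol in the median, by +1.0 kcal/mol to +3.2 kcal/mol in eight of ten; this step, one of those counted, lies inside that span. For a further step in this class, the reaction energy at B3LYP-D3(BJ)/def2-TZVP is estimated as the one at B3LYP-D3(BJ)/def2-SVP plus 2.3 kcal/mol, allowing 1.3 kcal/mol, as far as that span reaches from the median; the margin is on the shift between the two levels alone, not on how accurate either level is. This step by the rule: -35.7 kcal/mol plus 2.3 kcal/mol comes to -33.4 kcal/mol, against -33.1 kcal/mol at B3LYP-D3(BJ)/def2-TZVP, 0.3 kcal/mol away, inside the margin. B3LYP-D3(BJ)/def2-TZVP puts this step's reaction energy too high: on the same geometries ωB97M-V/def2-TZVP gives -44.9 kcal/mol.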